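Let us start with what is drawn. The diene `[CH2:7]=[CH:5]/[CH:6]=[CH:2]/COC` carries a methoxymethyl group on C2, one end of its four-carbon chain, while the other end, C7, is a plain methylene. The partner `O=C1[CH:8]=[CH:4]C(=O)O1` is a five-membered cyclic anhydride, and each of its alkene carbons, C4 and C8, sits next to a carbonyl group. In the product `COC[C@@H:2]1[CH:6]=[CH:5][CH2:7][C@H:8]2C(=O)OC(=O)[C@@H:4]12` two new bonds appear: C7-C8 forms and C2-C4 forms. C7-C5, C6-C2 and C8-C4 each drop to a single bond, and C5-C6 rises to a double bond. The reacting atoms make a ring of six atoms at the transition state, and the path we look at is the exo one.

What would one say before any number? The forecaster reasoned that the methoxymethyl group should perturb the diene only weakly. It reasoned that the two carbonyl groups should pull on the alkene of the anhydride, so the climb should be an easy one for a thermal cycloaddition. The forecaster thought the exo approach should cost somewhat more than a plain endo case. For the reaction energy, the forecaster argued that trading two pi bonds for two sigma bonds should release much energy, and that the new six-membered ring would add little penalty.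

Now we need a convention: unless something else is named, an energy here is an electronic energy at ωB97M-V/def2-TZVP on geometries from B3LYP-D3(BJ)/def2-SVP in the gas phase, and a barrier is counted from the separated molecules. With that fixed, the saddle point stands as an 11.4 kcal/mol barrier in electronic energy above the separated molecules at ωB97M-V/def2-TZVP//B3LYP-D3(BJ)/def2-SVP in the gas phase. On the height of the climb, the blind forecast of 17.0 kcal/mol for the barrier in electronic energy above the separated molecules at ωB97M-V/def2-TZVP//B3LYP-D3(BJ)/def2-SVP in the gas phase lies 5.6 kcal/mol over the calculated value. The two sides of the equation are linked by a reaction energy of -47.3 kcal/mol in electronic energy between the separate, relaxed molecules of the two sides at ωB97M-V/def2-TZVP//B3LYP-D3(BJ)/def2-SVP in the gas phase. The blind forecast of -36.0 kcal/mol for the reaction energy in electronic energy between the separate, relaxed molecules of the two sides at ωB97M-V/def2-TZVP//B3LYP-D3(BJ)/def2-SVP in the gas phase lies 11.3 kcal/mol over the calculated value.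

From where do we count? If we start at the complex, the same saddle point appears as a 16.9 kcal/mol barrier in electronic energy above the complex of the two partners at ωB97M-V/def2-TZVP//B3LYP-D3(BJ)/def2-SVP in the gas phase.

Next we keep the geometries and change the level: on the geometries optimised at B3LYP-D3(BJ)/def2-SVP, the saddle point's and those of the minima on both sides, the barrier in electronic energy above the separated molecules in the gas phase comes to 3.7 kcal/mol at B3LYP-D3(BJ)/def2-SVP, 14.7 kcal/mol at B3LYP/6-31G(d), 2.1 kcal/mol at PBE0-D3(BJ)/def2-SVP, 5.9 kcal/mol at PBE0-D3(BJ)/def2-TZVP and 11.4 kcal/mol at ωB97M-V/def2-TZVP. Against the geometry's own level, set against B3LYP-D3(BJ)/def2-SVP, B3LYP/6-31G(d)//B3LYP-D3(BJ)/def2-SVP raises the barrier, counted from the separated molecules, by 11.0 kcal/mol, both in electronic energy in the gas phase. In the same comparison, set against B3LYP-D3(BJ)/def2-SVP, PBE0-D3(BJ)/def2-TZVP//B3LYP-D3(BJ)/def2-SVP raises the barrier, counted from the separated molecules, by 2.2 kcal/mol, both in electronic energy in the gas phase.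

The medium comes at the end of our list. For acetonitrile, going from the gas phase to the SMD (solvation model based on density) continuum model of acetonitrile at B3LYP-D3(BJ)/def2-SVP, in electronic energy, raises the barrier, counted from the separated molecules, by 1.3 kcal/mol. For toluene, going from the gas phase to the SMD (solvation model based on density) continuum model of toluene at B3LYP-D3(BJ)/def2-SVP, in electronic energy, raises the barrier, counted from the separated molecules, by 1.2 kcal/mol.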